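In `C(O)[C@@H]1[C@@H](O)[C@@H](O)[C@H](c2n[nH]c3c2[n:7]c(=O)[nH]c3N)O1.C(=C)[CH2:6][Br:8]>>Nc1[nH]c([n+:7](c2c1[nH]nc2[C@H]1[C@H](O)[C@H](O)[C@H](O1)CO)[CH2:6]C=C)=O.[Br-:8]`, the ring nitrogen N7 of the substrate stands between the ring carbon that carries the carbonyl oxygen and a ring-fusion carbon, and it bears no hydrogen in the reactant. The bicyclic core of the substrate joins a six-membered ring to a five-membered ring. In the allyl bromide, C6 is a methylene carbon with Br8 on one side and the vinyl group on the other. In the product, N7 bears C6 and a formal positive charge, and bromide stands apart as the anion: N7-C6 forms and C6-Br8 breaks. The step is a substitution of halide by the ring nitrogen of a pyridine-type heteroarene. How high is the barrier of this step? Is that one number or several? To which kind of energy does a given figure belong, and from which zero is it counted? Throughout, energies are gas-phase electronic energy, measured from the separate molecules, if nothing else is said. The origin of structures and energies is a neural network potential, OrbMol v2. For the bare electronic energy, the step has a barrier of 20.3 kcal/mol in electronic energy above the separate molecules. What becomes of this figure once the vibrations enter the energy? The treatment of low modes after Grimme gives each vibration an entropy between that of a harmonic oscillator and that of a free rotor, closer to the rotor the softer the vibration, while zero-point energy and enthalpy stay harmonic. In free energy (1 atm, 298 K, Grimme's treatment of low modes), the barrier from the separated molecules is 14.9 kcal/mol higher than in electronic energy. The saddle point then carries a barrier of 35.2 kcal/mol in free energy above the separated molecules. Which figure belongs to the two partners held as one pair? The same saddle point carries a barrier of 27.8 kcal/mol in electronic energy above the complex of both partners. The electronic barrier is 7.5 kcal/mol higher from the complex of the two partners than from the separate molecules. The matching free-energy figure is a barrier of 28.8 kcal/mol in free energy above the partners' complex. The barrier belongs to a single initial conformer. The potential imitates ωB97M-V/def2-TZVPD.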